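In `Fc1ccccc1/[CH:2]=[CH:3]/[CH2:6][O:9][C:8](C(Cl)(Cl)Cl)=[NH:7]>>Fc1ccccc1[C@H:2]([NH:7][C:8](C(Cl)(Cl)Cl)=[O:9])[CH:3]=[CH2:6]`, an ortho-fluorophenyl ring sits on C2 and a trichloromethyl group sits on C8. The step drawn here, read from left to right, is a [3,3]-sigmatropic rearrangement of an allylic imidate to an amide (the Overman type). The reactant is the trichloroacetimidate of ortho-fluorocinnamyl alcohol. Its C8 carries the trichloromethyl group, a double bond to the imine nitrogen N7 and a single bond to O9. N7 bears one hydrogen. O9 is bonded to the methylene carbon C6, and C6 is bonded to C3 of a trans double bond between C3 and C2, each of these two alkene carbons bearing one hydrogen. The atoms N7, C8, O9, C6, C3 and C2 form an open chain in the reactant, and its two ends, N7 and C2, share no bond. The product is a trichloroacetamide whose nitrogen N7 is bonded to C2. In the product, C2 carries the ortho-fluorophenyl ring, one hydrogen, N7 and C3; these are four different groups, and the drawing gives C2 a single configuration. C3 and C6 make up a terminal vinyl group on C2, and O9 is the carbonyl oxygen on C8. On the product side, N7-C2 is the new bond, and O9-C6 is gone. C8-O9 rises to a double bond, and N7-C8 drops to a single bond. C6-C3 rises to a double bond, and C3-C2 drops to a single bond. A reaction energy is the difference between the reactant and the product, each at its lowest located minimum; the energies are electronic, in the gas phase; the two levels differ in how the energy is computed, not in the structures: the geometries are those of B3LYP-D3(BJ)/def2-SVP. For this step the calculation gives a reaction energy of -16.1 kcal/mol at B3LYP-D3(BJ)/def2-SVP and of -14.2 kcal/mol at B3LYP-D3(BJ)/def2-TZVP, a shift of +1.9 kcal/mol. For this class (279 counted steps), shifts run from +0.6 kcal/mol to +2.5 kcal/mol in eight cases of ten, with a median of +1.6 kcal/mol; this step is among those counted and lies inside that span. For a further step in this class, its reaction energy at B3LYP-D3(BJ)/def2-SVP plus 1.6 kcal/mol stands for the one at B3LYP-D3(BJ)/def2-TZVP, usually to within 1.0 kcal/mol, as far as that span reaches from the median; such a margin covers the move from one level to the other and says nothing of the error left at the second. Applied to this step, the rule turns -16.1 kcal/mol into -14.5 kcal/mol (plus 1.6 kcal/mol), where B3LYP-D3(BJ)/def2-TZVP gives -14.2 kcal/mol; the two values lie 0.3 kcal/mol apart, inside the margin.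

How often such an estimate holds was counted on some computed cases of the class; for further cases it may hold less often.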